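Start with what sits on the reacting atoms in `C[CH2:1][OH:3].C[C:8](CF)=[O:9]>>C[CH:1]=[O:3].C[C@H:8](CF)[OH:9]`. C1 carries a methyl group, a further hydrogen, H1 and the oxygen O3, which holds H3. C8 is a carbonyl carbon carrying a methyl group and a fluoromethyl group, with O9 as its carbonyl oxygen. As drawn, from left to right, this step is an uncatalysed transfer of two hydrogens from an alcohol to a carbonyl group. The alcohol is ethanol, `C[CH2:1][OH:3]`, and the ketone is fluoroacetone, `C[C:8](=[O:9])CF`. H1 leaves C1 and passes to C8: H1-C1 breaks and H1-C8 forms. H3 leaves O3 and passes to O9: O3-H3 breaks and H3-O9 forms. C1-O3 rises to a double bond, which gives acetaldehyde, `C[CH:1]=[O:3]`. C8-O9 drops to a single bond, which gives the alcohol `C[C@@H:8]([OH:9])CF`, where C8 bears four different groups: methyl, fluoromethyl, the former H1 and the hydroxyl oxygen O9. Nothing was optimised in a solvent model: the gas-phase geometries are kept, and the energy in such a model is computed on them as they are; as its zero a barrier has the separated molecules; one level serves throughout, B3LYP-D3(BJ)/def2-SVP, and the energies are electronic. For this step a barrier of 19.6 kcal/mol in the gas phase stands beside one of 21.0 kcal/mol in a conductor-like polarizable continuum model of toluene: the change of medium shifts the barrier by +1.4 kcal/mol. Looking at all 249 counted steps of this class, the shifts centre on a median of +1.4 kcal/mol, with eight of ten inside +1.0 kcal/mol to +1.7 kcal/mol; this step, itself counted, lies within that span. With a further step of the class in view, the class's rule gives that step's barrier in the conductor-like model of toluene as the one in the gas phase plus 1.4 kcal/mol; the margin on that is 0.4 kcal/mol, the farthest that the span runs from its median; the margin is on the shift alone, not on how true the continuum model is. Put to this step, the rule gives 19.6 kcal/mol plus 1.4 kcal/mol, or 21.0 kcal/mol: to the tenth the barrier computed in the conductor-like model of toluene; had nothing been added, 1.4 kcal/mol would lie between the two. With the geometries unchanged, a better level, ωB97M-V/def2-TZVP, gives this step a gas-phase barrier of 28.7 kcal/mol.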